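`CC(C)C[CH2:3][CH2:7][N+:2](C)(C)[O-:9]`

The bonds to make and break, H3-O9, H3-C3 and C7-N2, can be read from the drawing: `CC(C)C[CH2:3][CH2:7][N+:2](C)(C)[O-:9]>>CC(C)C[CH:3]=[CH2:7].C[N:2](C)[OH:9]`. As drawn, from left to right, this step is a Cope elimination.

On the left stands one molecule, the amine oxide `CC(C)C[CH2:3][CH2:7][N+:2](C)(C)[O-:9]`. The nitrogen N2 carries two methyl groups, the oxygen O9 and the methylene carbon C7; it bears the formal plus charge, and O9 bears the formal minus charge. C7 is bonded to a second methylene carbon, C3, which carries H3 and an isobutyl group. On the right stand two neutral molecules. One is the alkene `CC(C)C[CH:3]=[CH2:7]`, with a methylene end at C7 and with C3 holding one hydrogen and the isobutyl group. The other is dimethylhydroxylamine `C[N:2](C)[OH:9]`, in which O9 carries the former H3 and N2 carries the two methyl groups. The new bond is H3-O9, as H3 passes from C3 to O9. H3-C3 breaks, C7-N2 breaks, and C3-C7 rises to a double bond. Both formal charges are gone on the product side.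

Reaction energies are differences between the separate, relaxed molecules of the two sides; all energies are electronic energies in the gas phase; one set of geometries, optimised at B3LYP-D3(BJ)/def2-SVP, serves both levels. At M06-2X/def2-TZVP this step's reaction energy is 7.1 kcal/mol; at ωB97M-V/def2-TZVP it is 6.4 kcal/mol, a shift of -0.7 kcal/mol. Over 61 counted steps of this class, the median shift is -0.4 kcal/mol, with eight of ten between -0.8 kcal/mol and 0.0 kcal/mol; this step, one of those counted, lies inside that span. For a further step in this class, the class's rule gives its reaction energy at ωB97M-V/def2-TZVP as the one at M06-2X/def2-TZVP less 0.4 kcal/mol; the margin is 0.4 kcal/mol (how far the span above reaches from its median); that margin is on the change of level alone. Applied to this step, the rule turns 7.1 kcal/mol into 6.7 kcal/mol (less 0.4 kcal/mol), where ωB97M-V/def2-TZVP gives 6.4 kcal/mol, 0.3 kcal/mol away, inside the margin.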